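The groups at the reacting atoms can be read from the drawing of `C1CO[B:9]([CH2:8][CH:4]=[CH2:3])O1.COC[CH:6]=[O:1]>>COC[C@@H:6]([CH2:3][CH:4]=[CH2:8])[O:1][B:9]1OCCO1`. As drawn, from left to right, this step is an allylboration of an aldehyde. In the boron partner, `C1CO[B:9]([CH2:8][CH:4]=[CH2:3])O1`, B9 stands in a ring of five atoms: two oxygen atoms bind it, and two methylene carbons link those oxygen atoms. Its third substituent is an allyl chain. The methylene carbon C8 is bonded to B9 and to C4, and C4 carries one hydrogen and a double bond to the terminal methylene carbon C3. In the aldehyde, `COC[CH:6]=[O:1]`, C6 carries one hydrogen, a double bond to O1 and a methoxymethyl group, whose ether oxygen stands one carbon away from C6. Neither molecule bears a formal charge, and the allyl chain carries no substituent beyond boron.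

Two bonds form: C3-C6 joins the terminal carbon of the allyl chain to the aldehyde carbon, and B9-O1 joins boron to the aldehyde oxygen. C8-B9 breaks. In the same step C3-C4 drops to a single bond, C4-C8 rises to a double bond, and O1-C6 drops to a single bond. At the saddle point the six reacting atoms B9, O1, C6, C3, C4 and C8 form a ring, and that ring is a chair. In the product, C6 is a stereocentre, drawn with one configuration, and bears hydrogen, the methoxymethyl group, O1 and the allyl chain through C3. C8 is now the terminal carbon of the double bond, and B9 keeps its ring and bears three oxygen atoms.

The geometries come from B3LYP-D3(BJ)/def2-SVP; the barriers, electronic energies in the gas phase, count from the complex of the two partners. A complex of the two molecules lies 8.4 kcal/mol below them at B3LYP-D3(BJ)/def2-SVP, and the saddle point 1.2 kcal/mol below them: counted from the separated molecules the barrier would be negative, so the barriers here count from the complex. One caution: in a basis of this size each partner borrows the other's basis functions once the two are close, which lowers the complex and the transition state by a few kcal/mol against the separated molecules (basis-set superposition). Between B3LYP-D3(BJ)/def2-SVP and B3LYP-D3(BJ)/def2-TZVP this step's barrier moves by +2.9 kcal/mol: from 7.2 kcal/mol to 10.1 kcal/mol. For that change the class's median is +3.2 kcal/mol over 112 steps computed alike; eight of ten lie between +2.5 kcal/mol and +3.6 kcal/mol; this step lies inside that span. Add the class's median to a barrier at B3LYP-D3(BJ)/def2-SVP: in eight of ten or more of these steps the sum lay within 0.7 kcal/mol of the barrier at B3LYP-D3(BJ)/def2-TZVP; on a next step of the class allow for as much. For this step the sum is 10.4 kcal/mol and the barrier at B3LYP-D3(BJ)/def2-TZVP 10.1 kcal/mol: 0.3 kcal/mol apart, within the allowance; with nothing added the two barriers lie 2.9 kcal/mol apart; this step is one of the 112 steps counted.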